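`N[NH:5]N.N[CH:9]=O`

Start with what sits on the two reacting atoms. On the central nitrogen N5 of the three-nitrogen chain `N[NH:5]N` sit two amino groups and a single hydrogen, H5. On the carbon C9 of the small amide `N[CH:9]=O` sit an amino group, a carbonyl oxygen and a single hydrogen, H9. The reaction as drawn is `N[NH:5]N.N[CH:9]=O>>[H][H].N[C:9](=O)[N:5](N)N`. Drawn like this, it is a coupling that throws out hydrogen gas: the two hydrogens leave as `[H][H]`, and N5 keeps both its amino groups in `N[C:9](=O)[N:5](N)N`. N5-C9 forms, H5-H9 forms, C9-H9 breaks and N5-H5 breaks, all in the same step, and the reacting atoms form a ring of four atoms at the transition state.

The forecaster judged the barrier by the two strong bonds that would break in a single transition state and by the four atoms that would have to close up. It reasoned that the amino groups beside N5 would make that nitrogen a willing donor toward C9. The carbonyl carbon would then gain tetrahedral character while both hydrogens were still bound. The forecaster thought that N5 would take on positive character, and that H9 would then be pushed off C9 toward H5. It expected C9-H9 to change before N5-H5, with H5 let go once H9 was on its way. The forecaster inferred a late transition state because it pictured a well-formed N5-C9 bond and a stretched C9-H9 bond there. The path was expected to run in two stages, with heavy-atom bond formation first and hydrogen transfer second.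

Now for the calculation. For everything that comes next, the level is B3LYP-D3(BJ)/def2-SVP in the gas phase and the energies are given in electronic energy, unless something else is named; a barrier is counted from the complex of the two partners. Also, the bond orders are of Wiberg's kind, in the IAO basis. Take the four atoms N5, C9, H9 and H5 and read off their distances. 2% into the stretch of the path in which the bonds change, the electronic energy at B3LYP-D3(BJ)/def2-SVP in the gas phase stands at 13.5 kcal/mol above the complex of the two partners; H5-H9 is 2.38 Å long (bond order 0.00), N5-C9 is 2.11 Å long (0.24), C9-H9 is 1.12 Å long (0.89), N5-H5 is 1.02 Å long (0.91).

Where does the transition state lie? The transition state comes at 69% of the stretch of the path in which the bonds change. The calculation has a 65.1 kcal/mol barrier in electronic energy above the complex of the two partners at B3LYP-D3(BJ)/def2-SVP in the gas phase. Beside it stands a 70.8 kcal/mol barrier in electronic energy above the complex of the two partners at ωB97M-V/def2-TZVP//B3LYP-D3(BJ)/def2-SVP in the gas phase. The blind forecast of 60.0 kcal/mol for the barrier in electronic energy above the complex of the two partners at B3LYP-D3(BJ)/def2-SVP in the gas phase was 5.1 kcal/mol too low.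

What do the four bonds look like at the top of the climb? The structure there gives the answer: 69% into the stretch of the path in which the bonds change, the electronic energy at B3LYP-D3(BJ)/def2-SVP in the gas phase stands at 65.1 kcal/mol above the complex of the two partners; H5-H9 is 1.23 Å long (bond order 0.27), N5-C9 is 1.63 Å long (0.70), C9-H9 is 1.77 Å long (0.30), N5-H5 is 1.16 Å long (0.56). Compare the two heavy-atom partners in the ring with the bonds to hydrogen. C9-H9 and N5-C9 are about equally far along at the transition state, and at the transition state, N5-H5 is less advanced than N5-C9. Where the top sits on the scale from reactants to products is the next matter: the blind forecast that the transition state would be late does not hold: judged by how far the bond changes have come, the transition state is central.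

How are the four bond changes spread along the path? N5-C9 reaches half of its change at 48% of the stretch of the path in which the bonds change, and C9-H9 reaches half of its change at 64% of that stretch. Next, N5-H5 reaches half of its change at 71% of that stretch, and H5-H9 reaches half of its change at 74% of that stretch. On the sequence of the two bond breaks, the blind forecast that C9-H9 would change before N5-H5 along the path has the numbers leaning its way: they put C9-H9 ahead, though not by enough on every measure for a firm call. As for the shape of the path, the forecast that the path would run in two stages does not hold: the path has a single stage.

One more point on the path is worth reading, near the close of the stretch, with the same four atoms in view. 99% into the stretch of the path in which the bonds change, the electronic energy at B3LYP-D3(BJ)/def2-SVP in the gas phase stands at 13.4 kcal/mol above the complex of the two partners; H5-H9 is 0.78 Å long (bond order 0.92), N5-C9 is 1.51 Å long (0.93), C9-H9 is 2.40 Å long (0.00), N5-H5 is 1.87 Å long (0.05). At 99% of that stretch the path is not yet at its end: the energy there lies 16.3 kcal/mol above the minimum at the product end of the path. The calculation finds a reaction energy in electronic energy between the minima at the two ends of the path at B3LYP-D3(BJ)/def2-SVP in the gas phase that comes to -2.9 kcal/mol.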